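Let us start with what is drawn on the board. The first molecule, `C1CC1[N+:1](=[CH2:8])[O-:6]`, has a nitrogen N1 that bears a formal positive charge, a cyclopropyl ring, a doubly bonded methylene carbon C8 and an oxygen O6 with a formal negative charge. The second molecule, `C[C:3]([N+](=O)[O-])=[CH2:7]`, is an alkene: C3 bears a methyl group and a nitro group, and C7 is an unsubstituted methylene end. In the product, `C[C@:3]1([N+](=O)[O-])[O:6][N:1](C2CC2)[CH2:8][CH2:7]1`, we see a ring of five atoms as drawn, with the methyl and nitro groups both on the carbon next to the ring oxygen.

Two bonds form in this step. C8-C7 is a new bond between the two methylene carbons, and O6-C3 is a new bond between the oxygen and the carbon with the two substituents. C8-N1 drops to a single bond, and C7-C3 drops to a single bond as well. At the saddle point the reacting atoms make a ring of five atoms, and the shape is exo.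

Now the question we came for. How high is the barrier of this step? And when we say "the barrier", which number do we mean? Before any value goes on the board we write down our convention: energies are given in electronic energy at ωB97M-V/def2-TZVP//B3LYP-D3(BJ)/def2-SVP in the gas phase, unless something else is named, and a barrier is counted from the separated molecules.

With that convention the calculation gives a barrier in electronic energy above the separated molecules at ωB97M-V/def2-TZVP//B3LYP-D3(BJ)/def2-SVP in the gas phase that comes to 8.3 kcal/mol.

What do other levels say on the very same geometries? Side by side, on the geometries optimised at B3LYP-D3(BJ)/def2-SVP, the saddle point's and those of the minima on both sides, the barrier in electronic energy above the separated molecules in the gas phase comes to 1.3 kcal/mol at B3LYP-D3(BJ)/def2-SVP, 6.1 kcal/mol at M06-2X/6-311+G(d,p), -0.5 kcal/mol at PBE0-D3(BJ)/def2-SVP, 6.6 kcal/mol at ωB97X-D/6-311+G(d,p) and 8.3 kcal/mol at ωB97M-V/def2-TZVP.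

We can also write each one as a shift against the geometry's own level. For the first of them, in electronic energy in the gas phase, the change from B3LYP-D3(BJ)/def2-SVP to M06-2X/6-311+G(d,p)//B3LYP-D3(BJ)/def2-SVP raises the barrier, counted from the separated molecules, by 4.8 kcal/mol. Next on the board, in electronic energy in the gas phase, the change from B3LYP-D3(BJ)/def2-SVP to PBE0-D3(BJ)/def2-SVP//B3LYP-D3(BJ)/def2-SVP lowers the barrier, counted from the separated molecules, by 1.7 kcal/mol. And for the third, in electronic energy in the gas phase, the change from B3LYP-D3(BJ)/def2-SVP to ωB97X-D/6-311+G(d,p)//B3LYP-D3(BJ)/def2-SVP raises the barrier, counted from the separated molecules, by 5.3 kcal/mol.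

What does a surrounding medium do to the number? We take acetonitrile to begin with: going from the gas phase to a conductor-like polarizable continuum model of acetonitrile at B3LYP-D3(BJ)/def2-SVP, in electronic energy, moves the barrier, counted from the separated molecules, by 0.3 kcal/mol, which counts as about the same. With the other model of that solvent, going from the gas phase to the SMD (solvation model based on density) continuum model of acetonitrile at B3LYP-D3(BJ)/def2-SVP, in electronic energy, moves the barrier, counted from the separated molecules, by 0.7 kcal/mol, which counts as about the same. Then toluene: going from the gas phase to a conductor-like polarizable continuum model of toluene at B3LYP-D3(BJ)/def2-SVP, in electronic energy, moves the barrier, counted from the separated molecules, by 0.3 kcal/mol, which counts as about the same. And to close the column, going from the gas phase to the SMD (solvation model based on density) continuum model of toluene at B3LYP-D3(BJ)/def2-SVP, in electronic energy, moves the barrier, counted from the separated molecules, by 0.2 kcal/mol, which counts as about the same.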